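`CN=[C:6]=[N:3]C.Clc1ccc([C:7](=[O:9])[OH:1])cc1`

Which bonds have to be made and broken among N3, C6, O9, O1 and H1 in `CN=[C:6]=[N:3]C.Clc1ccc([C:7](=[O:9])[OH:1])cc1>>C/N=[C:6](/[NH:3]C)[O:9][C:7](c1ccc(Cl)cc1)=[O:1]`?

The step drawn here, read from left to right, is an addition of a carboxylic acid to a carbodiimide over a ring of six, giving the O-acylisourea.

Two bonds are new on the product side, N3-H1 and C6-O9, and one is gone, O1-H1.

What does each molecule on the left bring to these bonds? The carbodiimide `CN=[C:6]=[N:3]C` brings C6, the carbon between its two nitrogens, with a double bond to each of them. One of those nitrogens is N3, and it carries a methyl group. The other nitrogen has no label and carries a methyl group of its own. The acid `[O:9]=[C:7]([OH:1])c1ccc(Cl)cc1` brings its carboxyl group, on a benzene ring with chlorine para to C7. O9 is the carbonyl oxygen on C7, and O1 is the hydroxyl oxygen that holds H1.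

What stands on the right? There is one neutral molecule, `C/N=[C:6](/[NH:3]C)[O:9][C:7](=[O:1])c1ccc(Cl)cc1`, and it holds every atom of both reactants. H1 has changed its partner from O1 to N3. The oxygen that reaches C6 is O9, the doubly bonded one of the acid, and O9 now links C6 to C7.

What becomes of the bonds that stay between these atoms? N3-C6 drops to a single bond. O9-C7 drops to a single bond as well. C7-O1 rises to a double bond, and O1 is the carbonyl oxygen of the product.

In this class two molecules become one; the level is B3LYP-D3(BJ)/def2-SVP in the gas phase, for geometries and harmonic frequencies too; for both reaction energies the reactant side's energy is taken off the product side's: a difference between the separate, relaxed molecules of the two sides; each species counts as an ideal gas at 1 atm, 298.15 K.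

For this step the calculation gives a reaction energy of -21.0 kcal/mol in electronic energy and of -6.0 kcal/mol in free energy: its correction is +15.0 kcal/mol.

Two molecules end as one, so free motion has turned into vibration: the entropy term alone comes to +13.0 kcal/mol; zero-point energy and thermal enthalpy make up the other +2.0 kcal/mol of the correction.

Whatever the class, over 22,021 computed steps in which two molecules become one, the largest with 28 non-hydrogen atoms, the corrections centre on a median of +18.1 kcal/mol, with four in five between +16.1 kcal/mol and +19.7 kcal/mol; where no class is known, add 18.1 kcal/mol to the electronic reaction energy and keep a margin of 2.0 kcal/mol. That count is mostly of cycloadditions, though, and a whole class of any kind can lie outside its margin, often at about 15 kcal/mol.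

Within the class, over 49 counted steps, the correction has its median at +15.1 kcal/mol; +14.5 kcal/mol to +16.5 kcal/mol holds four of five; the step told here stands inside that range.

On a further step of the class the estimate of the reaction energy in free energy is its electronic reaction energy plus 15.1 kcal/mol, give or take 1.4 kcal/mol (how far that range reaches from its median); a margin here is on the correction alone, not on the reaction energy's own accuracy.

For this step the count of molecules alone leads to -2.9 kcal/mol, the calculation to -6.0 kcal/mol: a gap of 3.1 kcal/mol, outside the count's margin of 2.0 kcal/mol.

By the class's median, -21.0 kcal/mol plus 15.1 kcal/mol, the estimate for this step is -5.9 kcal/mol: a gap of 0.1 kcal/mol to the computed -6.0 kcal/mol, inside the class's margin of 1.4 kcal/mol; of the two the class's rule lands nearer.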